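Let us put both reactants on the board and read what is drawn. The dimethylamino member is `CN(C)[C:2](=[CH2:6])[CH:8](C)[OH:5]` and the diaminomethyl member is `C[CH:8]([OH:5])[C:2](C(N)N)=[CH2:6]`. Both carry a carbinol carbon C8 with a methyl group, a hydroxyl group and the hydrogen H8, and C8 is bonded to C2, the inner carbon of a terminal alkene with C6 as its methylene end. In the products, `CN(C)[CH:2]([CH3:6])[C:8](C)=[O:5]` and `C[C:8](=[O:5])[CH:2](C(N)N)[CH3:6]`, two hydrogens have changed places. C2-H8 forms and C8-H8 breaks. C6-H5 forms and O5-H5 breaks. The reacting atoms make a ring of six atoms at the transition state.

The one change sits on C2, an atom that gains a bond. In one member a nitrogen with two methyl groups is bonded directly to C2. In the other a saturated carbon bearing two amino groups is bonded to C2, and the nitrogens stand one bond further out.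

What would one make of that from the structures alone? The forecaster reasoned that H5 would move with proton character and would want electron density on C6. It reasoned that H8 would move with hydride character and would want a positive C2. A nitrogen lone pair directly on C2 should polarise the alkene in just that sense, and the forecaster expected this to help the transition state beyond what it lends the reactant. The forecaster thought that the nitrogens of the diaminomethyl group could not donate into the alkene, and that this member should behave like a plain alkyl-substituted case. It expected a clear gap between the two barriers.

Now we need energies, and for these energies are given in electronic energy at B3LYP-D3/TZVP in the gas phase, unless something else is named, and a barrier is counted from the reactant as the data set optimised it on its own. The energies are the RGD1 data set's own, at B3LYP-D3/TZVP; the set assigned each saddle point to its reaction with a trained classifier and reports no path followed from any of them at a DFT level; bond orders and charges are ours, at B3LYP-D3(BJ)/def2-SVP on the data set's geometries. On which member comes out below the other: the blind forecast that the dimethylamino member would have the lower barrier holds: the barrier in electronic energy at B3LYP-D3/TZVP in the gas phase (above the reactant as the data set optimised it on its own) for the dimethylamino member, 65.4 kcal/mol, is lower than that for the diaminomethyl member, 66.8 kcal/mol. The calculation gives the difference directly: the barrier in electronic energy at B3LYP-D3/TZVP in the gas phase (above the reactant as the data set optimised it on its own) of the dimethylamino member lies 1.4 kcal/mol below that of the diaminomethyl member. On the size of the gap: the blind forecast of 6.0 kcal/mol for the gap by which the dimethylamino member would lie below the other, both barriers taken in electronic energy at B3LYP-D3/TZVP in the gas phase (above the reactant as the data set optimised it on its own), came out 4.6 kcal/mol too large.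

We turn to the two saddle points, and bond orders are Wiberg bond orders in the IAO basis, at B3LYP-D3(BJ)/def2-SVP on the data set's geometries. The group stands on C2. The bond to ask about next is C2-H8, and here the two members are about the same in the C2-H8 distance and the mean share of their change in bond order that the four forming and breaking bonds have made, all at the transition state. Within the dimethylamino member, C2-H8 is further along than C6-H5 at the transition state of the dimethylamino member, and at the transition state of the dimethylamino member, C8-H8 is further along than O5-H5. Within the diaminomethyl member, at the transition state of the diaminomethyl member, C2-H8 is further along than C6-H5, and C8-H8 is further along than O5-H5 at the transition state of the diaminomethyl member. On how evenly the four bonds change, the synchronicity at the transition state of the diaminomethyl member, 0.54, is smaller than that at the transition state of the dimethylamino member, 0.65. For the two product sides the calculation gives that the reaction energy in electronic energy at B3LYP-D3/TZVP in the gas phase (between the molecules of the two sides, each as the data set optimised it on its own) for the dimethylamino member, -15.5 kcal/mol, is higher than that for the diaminomethyl member, -19.0 kcal/mol.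

That leaves the hydroxyl hydrogen and the methylene end. The calculation gives an O5-H5 distance of 1.03 Å at the transition state of the dimethylamino member, and for the other an O5-H5 distance of 1.00 Å at the transition state of the diaminomethyl member. For the new bond to C6, C6-H5 at the transition state of the dimethylamino member, 1.90 Å, is shorter than that bond at the transition state of the diaminomethyl member, 2.05 Å. Does the C6-H5 distance go along with the barrier in this pair? In this pair the lower barrier in electronic energy at B3LYP-D3/TZVP in the gas phase goes with the shorter C6-H5 distance at the transition state.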